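What does this boron step cost, and what does its transition state look like?

Let us take it slowly, and start with the forecaster. The forecaster could see the structures at both ends and which bonds change, but it could see no number from the calculation. You can stand in the same place, so here is the step as drawn: `CCC/[CH:9]=[CH:5]\[CH2:4][B:7](C)C>>CCC[C@H:9]([CH:5]=[CH2:4])[B:7](C)C`.

Read the drawing from left to right. On the left, C9 and C5 are joined by the double bond, and C9 carries the propyl chain. C4 is a methylene group bonded to C5 and to B7, and boron also carries two methyl groups. On the right, those two methyl groups are still on boron, but B7 is now bonded to C9. That carbon now carries four different groups: hydrogen, the propyl chain, boron and C5. C4 has become the terminal methylene of a new double bond. So the B7-C9 bond forms and the B7-C4 bond breaks. C4-C5 rises to a double bond, and C5-C9 drops to a single bond.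

The step drawn here, read from left to right, is a 1,3-borotropic shift of an allylboron compound.

Now follow the forecaster's thinking. The forecaster reasoned that the empty p orbital on boron would let it bridge C4 and C9 through a four-centre arrangement. The forecaster argued that no charge separation would be needed; that should keep the barrier down. The forecaster thought the two methyl groups would make boron less Lewis acidic, which should raise the barrier a little. For the shape of the saddle point, trading an internal alkene for a terminal one should push the transition state a bit toward the product side. The forecaster concluded that the symmetry of the bridge should outweigh that push and give a central transition state. The forecaster expected B7-C4 to be somewhat shorter than B7-C9 there, and both should be clearly longer than an ordinary boron-carbon single bond.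

Now set the calculation beside all that, one item at a time. Energies come first, and unless something else is named, an energy here is an electronic energy with zero-point energy at PBE0-D3(BJ)/def2-SVP on geometries from B3LYP-D3(BJ)/def2-SVP in the gas phase, and a barrier is counted from the minimum at the reactant end of the path. Along the way from one end to the other, the path has a single stage. The step as a whole comes to a 4.6 kcal/mol reaction energy in electronic energy with zero-point energy between the minima at the two ends of the path at PBE0-D3(BJ)/def2-SVP//B3LYP-D3(BJ)/def2-SVP in the gas phase. For the climb itself, the calculation gives a 12.2 kcal/mol barrier in electronic energy with zero-point energy above the minimum at the reactant end of the path at PBE0-D3(BJ)/def2-SVP//B3LYP-D3(BJ)/def2-SVP in the gas phase. The blind forecast of 15.0 kcal/mol for the barrier in electronic energy with zero-point energy above the minimum at the reactant end of the path at PBE0-D3(BJ)/def2-SVP//B3LYP-D3(BJ)/def2-SVP in the gas phase lies 2.8 kcal/mol over the calculated value.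

Next, look at the two bonds to boron. The reactant has B7-C4 at 1.59 Å at the reactant end of the path, and the product has B7-C9 at 1.59 Å at the product end of the path. The optimised saddle point has B7-C9 at 1.83 Å at the transition state. The forecast of 2.05 Å for B7-C9 is 0.22 Å longer than the calculated value. Its partner on the other side of boron stands at B7-C4 at 1.84 Å. The forecast of 1.95 Å for B7-C4 is 0.11 Å longer than the calculated value and counts as a hit.

Now for the bond orders: the bond orders are of Wiberg's kind, in the IAO basis and the charges are IAO charges, at B3LYP-D3(BJ)/def2-SVP. At the saddle point, the boron bonds carry a bond order of 0.59 for B7-C9 at the transition state and a bond order of 0.58 for B7-C4. The carbon chain between them shows a bond order of 1.29 for C4-C5 and a bond order of 1.24 for C5-C9.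

How far have the bonds come? In the computed structure, B7-C9 has made 61% of its change in bond order, and B7-C4 has made 43% of its change in bond order. At the transition state, B7-C9 is further along than B7-C4. The two forming and breaking bonds have made 52% of their change in bond order on average at the transition state. The blind forecast that the transition state would be central holds: the saddle point is central.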